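`C/[CH:6]=[N:7]\N.C[N:4](C)[C:5]#N`

C6 carries a methyl group and one hydrogen, and a double bond joins it to N7, which bears an amino group. In the other molecule, C5 is the carbon of a cyano group, and its remaining bond goes to N4, which carries two methyl groups. The reaction as drawn is `C/[CH:6]=[N:7]\N.C[N:4](C)[C:5]#N>>C[CH:6]([C:5]#N)[N:7](N)[N:4](C)C`.

What has to change? In the product, C6 bears the cyano group and N7 bears the dimethylamino group. Three nitrogens now stand in a row: the amino nitrogen, N7 and N4. So C5-C6 forms, N4-N7 forms, N4-C5 breaks, and C6-N7 drops to a single bond. The reacting atoms C5, C6, N7 and N4 form a ring of four atoms at the transition state.

Which of these events should lead? From the structures one would expect the amino group on N7 to push electron density onto C6. The forecaster reasoned that C6 would be the nucleophilic end. It reasoned that C5 would be the only plausible electrophilic site, though a weak one. The path should then begin with C6 moving toward C5. Only with that bond substantially developed would the dimethylamino group swing over to N7. The forecaster concluded that C5-C6 would change ahead of N4-N7. The forecaster pictured a single saddle point with two separate stages.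

What should the exchange cost? The forecaster reasoned that a strong carbon-nitrogen bond would be traded for a weak nitrogen-nitrogen bond. It thought that a four-center arrangement would have to be reached with no acid or base help. The step should therefore be costly, and the product should likely lie uphill. The forecaster concluded that the transition state should sit late and should resemble the product.

How is the path to be read? The energies along it need one common reference: barriers are counted from the complex of the two partners; unless something else is named they are given in electronic energy, in the gas phase, at B3LYP-D3(BJ)/def2-SVP. The bonds need one common measure as well: the charges are IAO charges and the bond orders are of Wiberg's kind, in the IAO basis.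

Where do the three bonds stand on the way up? The point to look at lies in the opening part of the stretch, and the atoms to watch are C5, C6, N4 and N7. At 24% of the stretch of the path in which the bonds change the electronic energy at B3LYP-D3(BJ)/def2-SVP in the gas phase is 55.6 kcal/mol above the complex of the two partners, with C5-C6 at 1.79 Å (bond order 0.53), N4-N7 at 2.38 Å (0.09), N4-C5 at 1.42 Å (0.97).

Where is the pass, and how high? The transition state comes at 52% of the stretch of the path in which the bonds change. The crossing carries a barrier in electronic energy above the complex of the two partners at B3LYP-D3(BJ)/def2-SVP in the gas phase that comes to 63.5 kcal/mol. Beside it stands a barrier in electronic energy above the complex of the two partners at ωB97M-V/def2-TZVP//B3LYP-D3(BJ)/def2-SVP in the gas phase that comes to 68.8 kcal/mol. On the height, the blind forecast of 38.0 kcal/mol for the barrier in electronic energy above the complex of the two partners at B3LYP-D3(BJ)/def2-SVP in the gas phase came out 25.5 kcal/mol too low.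

How do the bonds compare at the saddle point? Take C5-C6 as the yardstick: at the transition state, N4-N7 is less advanced than C5-C6, and at the transition state, N4-C5 is less advanced than C5-C6. Between the remaining pair, at the transition state, N4-N7 and N4-C5 are about equally far along. The blind forecast that the transition state would be late does not hold: judged by how far the bond changes have come, the transition state is central.

Do the bonds change together or one after the other? Each bond has its own mark on the path. C5-C6 is half changed at 24% of the stretch of the path in which the bonds change. The two bonds at N4 have theirs: N4-N7 is half changed at 54% of that stretch, and N4-C5 is half changed at 57% of that stretch. Along the path C5-C6 changes before N4-C5. The sequence across the new bonds: the blind forecast that C5-C6 would change before N4-N7 along the path holds: along the path C5-C6 changes before N4-N7. The forecast that the path would run in two stages does not hold: along the path the bonds change in one stage.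

What remains of the ring of reacting atoms toward the close of the stretch? The same three bonds are the ones to look at once more. At 99% of the stretch of the path in which the bonds change the electronic energy at B3LYP-D3(BJ)/def2-SVP in the gas phase is 37.6 kcal/mol above the complex of the two partners, with C5-C6 at 1.48 Å (bond order 1.00), N4-N7 at 1.49 Å (0.92), N4-C5 at 2.18 Å (0.11). At 99% of that stretch the path is not yet at its end: the energy there lies 24.5 kcal/mol above the minimum at the product end of the path. The whole step carries a reaction energy of 13.1 kcal/mol in electronic energy between the minima at the two ends of the path at B3LYP-D3(BJ)/def2-SVP in the gas phase.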